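Look at `CO[C:1]([O:5][C@@H:7](C1CC1)[CH:8]=[CH2:9])=[CH2:2]` and ask what sits on the reacting atoms. C1 carries a methoxy group and the methylene end C2. O5 links C1 to C7. C7 bears a cyclopropyl ring and the vinyl group made of C8 and C9. Which bonds must change to reach `CO[C:1](=[O:5])[CH2:2][CH2:9]/[CH:8]=[CH:7]/C1CC1`? C2-C9 forms and O5-C7 breaks. C1-O5 rises to a double bond, and so does C7-C8. C2-C1 drops to a single bond, and so does C8-C9. At the transition state the reacting atoms form a ring of six atoms, a chair.

What would you say about the energies with no computer at hand? The forecaster reasoned that the methoxy group on C1 donates electrons and would steady the positive charge building near C1 and O5. It thought that the cyclopropyl group on C7 would help the allylic part as O5-C7 loosens. The barrier was therefore expected to lie somewhat below that of an unsubstituted allyl vinyl ether. For the reaction energy, the forecaster argued that a strong ester carbonyl and a new carbon-carbon bond would replace weaker bonding, so that much energy should be released.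

Now you need a convention: energies are given in electronic energy at ωB97M-V/def2-TZVP//B3LYP-D3(BJ)/def2-SVP in the gas phase, unless something else is named, and a barrier is counted from the reactant at its lowest located minimum. For this saddle point the calculation finds a barrier in electronic energy above the reactant at its lowest located minimum at ωB97M-V/def2-TZVP//B3LYP-D3(BJ)/def2-SVP in the gas phase that comes to 22.5 kcal/mol. Against that number, the blind forecast of 24.0 kcal/mol for the barrier in electronic energy above the reactant at its lowest located minimum at ωB97M-V/def2-TZVP//B3LYP-D3(BJ)/def2-SVP in the gas phase lies 1.5 kcal/mol over the calculated value and counts as a hit. How does the product side come out? You get a reaction energy of -36.8 kcal/mol in electronic energy between the separate, relaxed molecules of the two sides at ωB97M-V/def2-TZVP//B3LYP-D3(BJ)/def2-SVP in the gas phase. The blind forecast of -26.0 kcal/mol for the reaction energy in electronic energy between the separate, relaxed molecules of the two sides at ωB97M-V/def2-TZVP//B3LYP-D3(BJ)/def2-SVP in the gas phase lies 10.8 kcal/mol over the calculated value.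

Is that barrier the only number you can quote for this chair? Keep the geometries and change the level: with the saddle point and the minima on both sides kept as optimised at B3LYP-D3(BJ)/def2-SVP, the barrier in electronic energy above the reactant at its lowest located minimum in the gas phase comes to 17.8 kcal/mol at B3LYP-D3(BJ)/def2-SVP, 15.8 kcal/mol at B3LYP-D3(BJ)/def2-TZVP, 23.1 kcal/mol at M06-2X/6-311+G(d,p), 22.1 kcal/mol at ωB97X-D/def2-TZVP and 22.5 kcal/mol at ωB97M-V/def2-TZVP. Take the shifts one at a time. To begin, set against B3LYP-D3(BJ)/def2-SVP, B3LYP-D3(BJ)/def2-TZVP//B3LYP-D3(BJ)/def2-SVP lowers the barrier, counted from the reactant at its lowest located minimum, by 2.0 kcal/mol, both in electronic energy in the gas phase. Next, set against B3LYP-D3(BJ)/def2-SVP, M06-2X/6-311+G(d,p)//B3LYP-D3(BJ)/def2-SVP raises the barrier, counted from the reactant at its lowest located minimum, by 5.3 kcal/mol, both in electronic energy in the gas phase. Finally, set against B3LYP-D3(BJ)/def2-SVP, ωB97X-D/def2-TZVP//B3LYP-D3(BJ)/def2-SVP raises the barrier, counted from the reactant at its lowest located minimum, by 4.2 kcal/mol, both in electronic energy in the gas phase.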